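`O=[N+]([O-])c1cccc([C@H:6]2[CH:7]=[CH:2][CH2:5][S@@:4](=O)[O:9]2)c1>>O=[N+]([O-])c1cccc(/[CH:6]=[CH:7]/[CH:2]=[CH2:5])c1.O=[S:4]=[O:9]`

`COC[C@H:6]1[CH:7]=[CH:2][CH2:5][S@@:4](=O)[O:9]1>>COC/[CH:6]=[CH:7]/[CH:2]=[CH2:5].O=[S:4]=[O:9]`

As drawn, from left to right, either reaction is a retro-hetero-Diels-Alder loss of sulfur dioxide from a sultine to a diene.

Same in both: the six-membered sultine ring, which runs C6, C7, C2, C5, S4, O9 and back to C6. C7 and C2 carry the ring's one carbon-carbon double bond. C5 is a methylene between C2 and the sulfur. S4 holds O9 inside the ring and one unlabelled oxygen outside it, doubly bonded. As drawn, C6 and S4 are both stereocentres.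

Two bonds break, C5-S4 and C6-O9, and no new bond forms. Around the ring, C5-C2 rises to a double bond, C7-C6 rises to a double bond, O9-S4 rises to a double bond, and C2-C7 drops to a single bond.

Products, for both: sulfur dioxide, built from S4, O9 and the unlabelled oxygen, plus an open-chain diene running C5, C2, C7, C6, with a methylene end at C5.

The one change is the group on C6, and C6 is itself a reacting atom, one end of the breaking C6-O9 bond. The diene keeps this group on its C6 end. In the 3-nitrophenyl member, C6 is bonded to a carbon of a benzene ring, and the nitro group stands meta to that carbon. In the methoxymethyl member, C6 is bonded to a methylene carbon, which leads on to an ether oxygen and a methyl group.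

Two barriers that lie 1.0 kcal/mol or less apart count as too close to call; the two barriers have the same kind of zero: the reactant at its lowest located minimum; the level and the medium stay the same throughout: B3LYP-D3(BJ)/def2-SVP, in the gas phase; both kinds of energy are computed on one set of geometries, optimised at B3LYP-D3(BJ)/def2-SVP, with the harmonic frequencies from there; for the free energies every molecule counts as an ideal gas at 1 atm and 298.15 K.

In electronic energy one finds a barrier of 17.2 kcal/mol for the 3-nitrophenyl member and of 20.9 kcal/mol for the methoxymethyl member: the two lie 3.7 kcal/mol apart, and the 3-nitrophenyl member has the lower barrier.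

In free energy the barrier is 15.3 kcal/mol for the 3-nitrophenyl member and 18.5 kcal/mol for the methoxymethyl member; between the two lies a gap of 3.2 kcal/mol, the 3-nitrophenyl member being the lower.

The 3-nitrophenyl member's barrier moves by -1.9 kcal/mol from electronic energy to free energy, the methoxymethyl member's by -2.4 kcal/mol; the gap between the two, counted as the methoxymethyl member's barrier less the 3-nitrophenyl member's, changes from +3.7 kcal/mol to +3.2 kcal/mol, by 0.5 kcal/mol.

With 289 pairs of 249 reactions of this class counted, a gap moves by 0.3 kcal/mol in the median where a barrier moves by 1.9 kcal/mol (sizes alone), and by 0.6 kcal/mol or less in eight pairs of ten; 148 of the pairs have a gap that is called in electronic energy: in free energy the order is kept in 138 of these, turned round in none and too close to call in 10; the count takes in this pair too.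

When a further pair of the class is taken up, carry the gap over from electronic energy to free energy unchanged and allow 0.6 kcal/mol, which covers eight cases of ten; a barrier by itself moves by 1.9 kcal/mol in the median, at least twice as far as a gap (0.3 kcal/mol); what is counted is what the change of the kind of energy does to a pair's gap, not the error of the harmonic treatment.

With 0.5 kcal/mol, the move of this pair's gap lies within the allowance of 0.6 kcal/mol; and the order stands: the lower barrier is the 3-nitrophenyl member's in electronic energy and in free energy.

How often such an estimate holds was counted on some computed cases of the class; for further cases it may hold less often.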